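`C[C:9]1(C)[C:7](=O)[O:3][C@H:5]1c1ncco1`

Two methyl groups sit on C9, a carbon that bears no hydrogen and is bonded to the carbonyl carbon C7. A hydrogen and an oxazole ring sit on C5, which is bonded to the oxygen O3 and is the one stereocentre of the molecule. The oxazole ring is attached through its carbon between the ring nitrogen and the ring oxygen. C9, C7, O3 and C5 are linked in that sequence and back to C9, so the reactant is a four-membered lactone, a beta-lactone, with O3 as the ester oxygen of the carbonyl group at C7.

The step as drawn is `C[C:9]1(C)[C:7](=O)[O:3][C@H:5]1c1ncco1>>C[C:9](C)=[CH:5]c1ncco1.O=[C:7]=[O:3]`.

Comparing the two sides atom by atom shows what happens. On the right the ring is gone and there are two molecules. One contains C7, O3 and the carbonyl oxygen: carbon dioxide. The other contains C9, C5 and their substituents: an alkene with two methyl groups on C9 and, on C5, the hydrogen and the oxazole ring. Two bonds of the ring therefore break, C9-C7 and C5-O3, and these two share no atom: they are opposite edges of the ring. C9-C5 rises to a double bond, and O3-C7 rises to a double bond. C7 thereby ends with double bonds to both of its oxygens, and C5, a stereocentre in the reactant, is an alkene carbon in the product. The double bond of the alkene stands directly on the oxazole ring. The methyl groups and the oxazole ring are drawn alike on both sides, and neither side bears a formal charge. The change as drawn is thus confined to the ring atoms, in one step from one reactant to two products.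

Each number in a solvent rests on single points at the gas-phase geometries, in electronic energy at B3LYP-D3(BJ)/def2-SVP, and is set against the gas phase; the barrier is counted from the minimum at the reactant end of the path; up to 0.5 kcal/mol counts as about the same. The calculation gives the step a barrier of 32.8 kcal/mol in the gas phase. With the conductor-like model, acetonitrile lowers the barrier by 3.9 kcal/mol; toluene lowers it by 1.9 kcal/mol. With SMD, acetonitrile lowers the barrier by 3.1 kcal/mol; toluene lowers it by 1.4 kcal/mol. For acetonitrile SMD leaves the barrier 0.8 kcal/mol above the conductor-like model's, the larger of the two gaps between the models. The charges are IAO charges. The labelled atoms are C9, C7, O3 and C5, the atoms of the lactone ring as drawn; C9-C7 and C5-O3 break, and C9-C5 and O3-C7 rise to double bonds. At the transition state the labelled atoms bear 0.21 e more charge, signs aside, than at the reactant end of the path. In every 100 steps computed alike whose labelled atoms bear over 0.10 e more charge, signs aside, at the transition state, acetonitrile in the conductor-like model lowers the barrier in 64, raises it in 16 and leaves it about the same in 20: this step belongs to the 64 with the lower barrier; in SMD acetonitrile lowers this step's barrier. B3LYP-D3(BJ)/def2-SVP puts this step's gas-phase barrier too low: on the same geometries ωB97M-V/def2-TZVP gives 41.7 kcal/mol.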